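The forecaster reasoned that a hydrogen handed from the amide nitrogen to the imine carbon, with the carbon-carbon bond between them given up, would have to go through a tight ring of four atoms. The forecaster argued that a hydrogen shared between two atoms sitting so close through the carbonyl carbon should be costly to hold. It reasoned that the carbon-carbon bond would have to stretch before the new bond to hydrogen could gain strength, and that the barrier should therefore be that of an expensive elimination. The forecaster thought that the groups on either side would help only slightly. The forecaster judged that the two sides should lie close in energy, so that the saddle point would be central. For the hydrogen in flight it pictured a bond to nitrogen stretched beyond its usual length, and it expected the new bond to carbon to be somewhat the longer of the two.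

What can be read off the drawing before any number is asked for? The reactant is `C#C/N=[CH:6]\[C:3](=O)[NH2:1]`. In it C3 carries the oxygen, the amide nitrogen N1 and the imine carbon C6, and H1 sits on N1. The products are `O=[C:3]=[NH:1]` and `C#CN=[CH2:6]`. Between the two drawings C6-H1 forms, N1-H1 breaks and C3-C6 breaks. The reacting atoms C6, C3, N1 and H1 make up a ring of four atoms at the saddle point.

Where does the hydrogen stand at the saddle point, and what separates the two carbons there? The calculation gives 1.34 Å for C6-H1 and 1.36 Å for N1-H1 and 1.92 Å for C3-C6 at the transition state.

Distances alone do not tell what is left of a bond, and a measure has to be agreed on: by bond order is meant the Wiberg bond order in the IAO basis, by charge the IAO charge, at B3LYP-D3(BJ)/def2-SVP on the data set's geometries. With that measure the calculation gives a bond order of 0.42 for C6-H1 at the transition state and a bond order of 0.35 for N1-H1. For the carbon-carbon bond it gives a bond order of 0.43 for C3-C6. What has to be known next is each bond's share of its whole change. On the two bonds to hydrogen: C6-H1 has made 45% of its change in bond order, and N1-H1 has made 61% of its change in bond order. On the bond between the carbons: C3-C6 has made 54% of its change in bond order. For the ring as a whole, on average the three forming and breaking bonds stand at 53% of their change in bond order. The bond inside the forming isocyanate has its own number, since the calculation gives a bond order of 1.53 for C3-N1.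

How is the charge spread over the ring? The calculation puts 0.28 e on H1 and -0.54 e on N1, with 0.48 e on C3 and -0.18 e on C6.

How high does all this stand? A convention comes before any energy: barriers are counted from the reactant as the data set optimised it on its own; unless something else is named they are given in electronic energy, in the gas phase, at B3LYP-D3/TZVP. The saddle point and the energies, at B3LYP-D3/TZVP, come from the RGD1 data set, which assigned the saddle point to this reaction with a trained classifier and reports no path followed from it at a DFT level; ours, on the data set's geometries, are the bond orders and charges, at B3LYP-D3(BJ)/def2-SVP. The calculation gives an 81.6 kcal/mol barrier in electronic energy at B3LYP-D3/TZVP in the gas phase (above the reactant as the data set optimised it on its own). Where do the two products stand? The calculation gives a 15.7 kcal/mol reaction energy in electronic energy at B3LYP-D3/TZVP in the gas phase (between the molecules of the two sides, each as the data set optimised it on its own). At this level it puts the separate products further uphill than the forecaster's guess of two sides close in energy. For the back reaction it gives a reverse barrier of 65.8 kcal/mol in electronic energy at B3LYP-D3/TZVP in the gas phase (above the separate products, each as the data set optimised it on its own).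

Now the verdicts, item by item. On the new bond to carbon: the blind forecast of 1.40 Å for C6-H1 at the transition state was 0.06 Å too long, which counts as a hit. On the bond to nitrogen: the forecast of 1.35 Å for N1-H1 was 0.01 Å too short, which counts as a hit. On the character of the saddle point: the blind forecast that the transition state would be central holds: this is a central transition state. On the height: the blind forecast of 62.0 kcal/mol for the barrier in electronic energy at B3LYP-D3/TZVP in the gas phase (above the reactant as the data set optimised it on its own) was 19.6 kcal/mol too low.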